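`N#Cc1ccc([N:1]=[N+:7]=[N-:2])cc1.CN(C)[CH:8]=[CH2:6]`

A ring of five atoms, N1, N7, N2, C6 and C8, carries the bond changes at the saddle point of the step `N#Cc1ccc([N:1]=[N+:7]=[N-:2])cc1.CN(C)[CH:8]=[CH2:6]>>CN(C)[C@H:8]1[N:1](c2ccc(C#N)cc2)[N:7]=[N:2][CH2:6]1`. As drawn, from left to right, this step is a 1,3-dipolar cycloaddition of an azide to an alkene. N1 bears the aryl ring with its cyano group, N7 stands in the middle of the azide chain with the formal positive charge, and N2 is the free end with the formal negative charge. On the other partner, C8 bears the dimethylamino group and C6 is the methylene end of the alkene. Two bonds form: N1-C8 and N2-C6. In the drawn product, N1-N7 drops to a single bond, and C8-C6 drops to a single bond.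

The saddle point and the minima on both sides were optimised at B3LYP-D3(BJ)/def2-SVP in the gas phase, and every other level named here is a single point on those geometries. How high is the barrier at each level? How far does each number stand from the one at the level of the geometries?

The level is B3LYP-D3(BJ)/def2-SVP in the gas phase, the energies are given in electronic energy and a barrier is counted from the separated molecules, unless something else is named. The optimised structures yield a barrier of 4.4 kcal/mol at B3LYP-D3(BJ)/def2-SVP in the gas phase, in electronic energy, above the separated molecules. The next single point on these structures comes to a barrier of 1.6 kcal/mol at B3LYP-D3(BJ)/6-31G(d)//B3LYP-D3(BJ)/def2-SVP in the gas phase, in electronic energy, above the separated molecules, alongside a barrier of 9.5 kcal/mol at B3LYP-D3(BJ)/6-31G(d)//B3LYP-D3(BJ)/def2-SVP in the gas phase, in electronic energy, above the complex of the two partners. The depth of the complex is no sharp number here: in a double-zeta basis close partners borrow each other's basis functions, and that lowers both the complex and the transition state by a few kcal/mol against the separated molecules. Three further single points share one name and differ in basis set. The first of them brings a barrier of 8.7 kcal/mol at ωB97X-D/def2-SVP//B3LYP-D3(BJ)/def2-SVP in the gas phase, in electronic energy, above the separated molecules. The second brings a barrier of 8.8 kcal/mol at ωB97X-D/6-311+G(d,p)//B3LYP-D3(BJ)/def2-SVP in the gas phase, in electronic energy, above the separated molecules. The third brings a barrier of 11.8 kcal/mol at ωB97X-D/def2-TZVP//B3LYP-D3(BJ)/def2-SVP in the gas phase, in electronic energy, above the separated molecules. The remaining single point stands under a name of its own, with a barrier of 11.5 kcal/mol at ωB97M-V/def2-TZVP//B3LYP-D3(BJ)/def2-SVP in the gas phase, in electronic energy, above the separated molecules.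

What does the whole step come to, from the two reactants to the product? The level of the geometries assigns it a -26.4 kcal/mol reaction energy at B3LYP-D3(BJ)/def2-SVP in the gas phase, in electronic energy, between the separate, relaxed molecules of the two sides. Next in the same order stands a -29.5 kcal/mol reaction energy at B3LYP-D3(BJ)/6-31G(d)//B3LYP-D3(BJ)/def2-SVP in the gas phase, in electronic energy, between the separate, relaxed molecules of the two sides. The three levels that share one name give a -33.8 kcal/mol reaction energy at ωB97X-D/def2-SVP//B3LYP-D3(BJ)/def2-SVP in the gas phase, in electronic energy, between the separate, relaxed molecules of the two sides, a -30.8 kcal/mol reaction energy at ωB97X-D/6-311+G(d,p)//B3LYP-D3(BJ)/def2-SVP in the gas phase, in electronic energy, between the separate, relaxed molecules of the two sides and a -27.3 kcal/mol reaction energy at ωB97X-D/def2-TZVP//B3LYP-D3(BJ)/def2-SVP in the gas phase, in electronic energy, between the separate, relaxed molecules of the two sides. The remaining single point closes the list with a -29.9 kcal/mol reaction energy at ωB97M-V/def2-TZVP//B3LYP-D3(BJ)/def2-SVP in the gas phase, in electronic energy, between the separate, relaxed molecules of the two sides.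

The barriers can now be set against the level that supplied the structures, in the same order. In electronic energy in the gas phase, the change from B3LYP-D3(BJ)/def2-SVP to B3LYP-D3(BJ)/6-31G(d)//B3LYP-D3(BJ)/def2-SVP lowers the barrier, counted from the separated molecules, by 2.8 kcal/mol. The three levels that share one name come next. In electronic energy in the gas phase, the change from B3LYP-D3(BJ)/def2-SVP to ωB97X-D/def2-SVP//B3LYP-D3(BJ)/def2-SVP raises the barrier, counted from the separated molecules, by 4.3 kcal/mol. Then, in electronic energy in the gas phase, the change from B3LYP-D3(BJ)/def2-SVP to ωB97X-D/6-311+G(d,p)//B3LYP-D3(BJ)/def2-SVP raises the barrier, counted from the separated molecules, by 4.4 kcal/mol. Next, in electronic energy in the gas phase, the change from B3LYP-D3(BJ)/def2-SVP to ωB97X-D/def2-TZVP//B3LYP-D3(BJ)/def2-SVP raises the barrier, counted from the separated molecules, by 7.4 kcal/mol. Finally, in electronic energy in the gas phase, the change from B3LYP-D3(BJ)/def2-SVP to ωB97M-V/def2-TZVP//B3LYP-D3(BJ)/def2-SVP raises the barrier, counted from the separated molecules, by 7.1 kcal/mol.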